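Let us start with what stands on the board: `O=CC1N[CH2:3][CH2:6][NH:7]1`, a saturated ring of five atoms holding two nitrogens. C3 and C6 are the two neighbouring methylene carbons, and each is joined to one ring nitrogen; C6 sits on N7 and carries H6. The carbon between the two nitrogens bears the formyl group, which is removed from the reacting atoms. On the product side we draw `[H]/[C-:6]=[NH+:7]/C(C=O)N[CH3:3]`. So the ring has to open: C6-C3 breaks, C6-H6 breaks, and C3-H6 forms, which turns C3 into a methyl carbon on its nitrogen. C6 keeps one hydrogen and N7, and it is drawn with a formal negative charge next to a positive nitrogen. The three reacting atoms C3, H6 and C6 make up a ring of three atoms at the saddle point.

What would one expect from the drawing alone? The forecaster reasoned that this step is the reverse of a carbene inserting into a carbon-hydrogen bond, so that it should have to climb almost the whole energy difference to the product plus a further intrinsic part. It thought that the amino group on C6 would ease the cost and that the formyl group would hardly matter. For the geometry, the forecaster pictured H6 as bridging while the carbon-carbon bond should be largely severed. The forecaster argued that the hydrogen shift would pay only once C6 had developed its carbene-like character.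

Now to the saddle point itself. At this level the geometry shows 1.47 Å for C3-H6 and 1.24 Å for C6-H6 and 2.44 Å for C6-C3 at the transition state. On the hydrogen's old bond, the forecast of 1.32 Å for C6-H6 came out 0.08 Å too long, which counts as a hit. On the ring bond, the forecast of 2.15 Å for C6-C3 came out 0.29 Å too short.

How far has each bond come? A word on the measure: the charges are IAO charges and the bond orders are of Wiberg's kind, in the IAO basis, at B3LYP-D3(BJ)/def2-SVP. By that measure C6-C3 has covered 65% of the way to its product bond order at the transition state, whereas C6-H6 has covered 34% of the way to its product bond order. On the comparison of these two bonds, the blind forecast that C6-C3 would be further along than C6-H6 at the transition state holds: at the transition state, C6-H6 is less advanced than C6-C3. Following the path itself, along the path C6-H6 lags behind C6-C3, and the path runs in one stage.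

What happens at C6 meanwhile? The calculation gives C6 with a charge of -0.15 e at the reactant end of the path and C6 with a charge of -0.33 e at the transition state, and we also find a bond order of 1.30 for C6-N7.

That leaves the energies, and here energies are given in electronic energy at ωB97M-V/def2-TZVP//B3LYP-D3(BJ)/def2-SVP in the gas phase, unless something else is named, and a barrier is counted from the minimum at the reactant end of the path. The step ends with a reaction energy of 50.9 kcal/mol between the minima at the two ends of the path at ωB97M-V/def2-TZVP. The climb comes out at this level as an 80.9 kcal/mol barrier at ωB97M-V/def2-TZVP, and the forecast of 83.0 kcal/mol for the barrier came out 2.1 kcal/mol too high.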